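`C[Si](C)(C)/[CH:5]=[CH:6]/[CH2:8][B:4](Cl)Cl>>C[Si](C)(C)[C@H:5]([CH:6]=[CH2:8])[B:4](Cl)Cl`

`Cl[B:4](Cl)[CH2:8]/[CH:6]=[CH:5]/c1ccccc1>>Cl[B:4](Cl)[C@H:5](c1ccccc1)[CH:6]=[CH2:8]`

The two reactions shown share their class: either one, taken from left to right as drawn, is a 1,3-borotropic shift of an allylboron compound.

The trimethylsilyl member and the phenyl member share a three-carbon chain, C5, C6 and C8, and a boron atom, B4, that carries two chlorine atoms on both sides of the arrow. On the left-hand side of each reaction stands an allylboron compound: B4 is bonded to the methylene carbon C8, C8 to C6, and C6 to C5 by a double bond. On the right-hand side stands its isomer, in which B4 is bonded to C5, and C6 and C8 make up a terminal vinyl group. The right-hand side has the B4-C5 bond, which the left-hand side lacks, and the B4-C8 bond is gone. C8-C6 rises to a double bond, and C6-C5 drops to a single bond. The one group that is changed is the substituent on C5: the trimethylsilyl member carries a trimethylsilyl group there, bonded through silicon, and the phenyl member a phenyl ring, bonded through a ring carbon. On the left-hand side this group sits on C5, an atom of the double bond, at the end of the chain opposite B4. On the right-hand side it sits on C5 again, now on the atom that bears B4 and the vinyl group.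

Two reaction energies within 1.0 kcal/mol of each other are too close to call; otherwise the more negative one is named as the lower; what is compared throughout is the reaction energy at B3LYP-D3(BJ)/def2-SVP in the gas phase; a reaction energy is, for both members, the difference between the reactant and the product, each at its lowest located minimum, left-hand side subtracted from right-hand side; the four numbers rest on the structures optimised at B3LYP-D3(BJ)/def2-SVP, on which the harmonic frequencies are computed at the same level; a molecule's zero-point-corrected energy takes in, beside the electronic energy, the energy that its harmonic vibrations keep at absolute zero. The trimethylsilyl member's reaction energy in electronic energy amounts to -5.6 kcal/mol, the phenyl member's to 6.0 kcal/mol; the difference comes to 11.6 kcal/mol, and the lower value belongs to the trimethylsilyl member. For the reaction energy in the zero-point-corrected energy the calculation returns -5.4 kcal/mol for the trimethylsilyl member and 5.7 kcal/mol for the phenyl member: the trimethylsilyl member is lower in reaction energy by 11.1 kcal/mol. The difference, the phenyl member's reaction energy less the trimethylsilyl member's, is itself a reaction energy: that of a formal exchange, the phenyl member's reaction run forwards and the trimethylsilyl member's run backwards. From electronic energy to the zero-point-corrected energy, +0.2 kcal/mol is the shift of the trimethylsilyl member's reaction energy and -0.3 kcal/mol that of the phenyl member's; with its sign, the difference is +11.6 kcal/mol before and +11.1 kcal/mol after the change, 0.5 kcal/mol apart. In this class, where 88 pairs of 89 reactions are counted, the median sizes are 0.2 kcal/mol for the shift of a reaction energy and 0.4 kcal/mol for the change of a difference; in eight pairs out of ten the change stays at 0.6 kcal/mol or less; of 69 pairs with a lower member in electronic energy, that member is still the lower in the zero-point-corrected energy in 69, the other one in none, and the call is too close in none; this pair was itself counted. For one more pair from the class, estimate the difference in the zero-point-corrected energy by the one in electronic energy; eight times out of ten the two lie within 0.6 kcal/mol; of the 69 ranked pairs the ranking survives in 69; in this class one reaction energy alone shifts no more than a difference changes: 0.2 kcal/mol against 0.4 kcal/mol in the median; the 0.6 kcal/mol reflects how the differences scatter, not how accurate the harmonic treatment is. In this pair the difference changes by 0.5 kcal/mol, within the rule's 0.6 kcal/mol; in electronic energy as in the zero-point-corrected energy, the lower reaction energy belongs to the trimethylsilyl member.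

How often such an estimate holds was counted on some computed cases of the class; for further cases it may hold less often.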